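Which bonds have to be made and broken in `CCOC(=O)[C:5]#[N+:3][O-:9].CS[CH:6]=[CH2:1]>>CCOC(=O)[C:5]1=[N:3][O:9][C@H:6](SC)[CH2:1]1`? C5-C1 forms and O9-C6 forms. C5-N3 drops to a double bond, and C1-C6 drops to a single bond. None of the drawn bonds is lost, so the two molecules join without either one coming apart.

Which end of one partner meets which end of the other? The nitrile oxide offers the chain C5, N3, O9: its carbon end, C5, carries the ethyl ester group, and its oxygen end, O9, is terminal. In the vinyl sulfide, C1 is the bare methylene end, and C6 carries one hydrogen and the methylthio group. As drawn, C5 bonds to C1 and O9 bonds to C6, so the sulfur ends up on a carbon that also holds oxygen.

What ring comes out? Going round the product from C5 gives N3, O9, C6, C1 and back to C5: a five-membered ring, an isoxazoline. The ester group stands on C5 outside the ring, and the methylthio group stands on C6. N3-O9 is drawn as a single bond on both sides of the arrow.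

What becomes of the formal charges? The nitrile oxide is drawn with a positive charge on N3 and a negative charge on O9, and the product is drawn with no formal charges at all.

Does the step create a stereocentre? C6 ends up bonded to O9, C1, sulfur and hydrogen, and the product is drawn with a defined configuration there.

What shape does the transition state have? At the saddle point the reacting atoms form a ring of five atoms, and C5-C1 and O9-C6 both arise in the same step.

No structure was relaxed in a solvent: each number there rests on single points at the gas-phase geometries and is set against the gas phase; energies are electronic, at B3LYP-D3(BJ)/def2-SVP, the barrier counted from the complex of the two partners; 0.5 kcal/mol or less counts as about the same. For this ring closure the calculation finds a barrier of 11.4 kcal/mol in the gas phase.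

In acetonitrile the conductor-like model lowers the barrier by 0.8 kcal/mol and SMD lowers it by 0.9 kcal/mol. In toluene the conductor-like model lowers the barrier by 0.4 kcal/mol and SMD lowers it by 0.2 kcal/mol: both count as about the same as in the gas phase. Between the two solvents in the conductor-like model the barrier differs by 0.4 kcal/mol, which counts as about the same.

The charges are IAO charges. The labelled atoms are C5, N3 and O9 of the nitrile oxide and C6 and C1 of the vinyl sulfide; at them C5-C1 and O9-C6 form, C5-N3 drops to a double bond and C1-C6 drops to a single bond. Signs aside, the labelled atoms bear 0.15 e less charge at the transition state than at the reactant end of the path. In every 100 steps computed alike whose labelled atoms bear over 0.10 e less charge, signs aside, at the transition state, acetonitrile in the conductor-like model lowers the barrier in 31, raises it in 32 and leaves it about the same in 37: this step belongs to the 31 with the lower barrier; in SMD acetonitrile lowers this step's barrier.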